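Exam question: for `CC(=O)Oc1ccc(/[N:3]=[CH:9]/[C:2](C)=[N+:1]=[N-:8])cc1>>CC(=O)Oc1ccc(-[n:3]2[cH:9][c:2](C)[n:1][n:8]2)cc1`, which bonds change between the labelled atoms, and what does the barrier of this step say for a next step of its class?

As drawn, from left to right, this step is a ring closure of an alpha-diazoimine to a 1,2,3-triazole.

One bond has to be made, N3-N8, and no bond is broken outright. N3-C9 and C2-N1 drop to single bonds, and C9-C2 gains double-bond character. N1-N8 is the bond between the two nitrogens of the diazo group, with N8 as its terminal atom.

The reactant, `CC(=O)Oc1ccc(/[N:3]=[CH:9]/[C:2](C)=[N+:1]=[N-:8])cc1`, is an open chain of five reacting atoms, in the order N3, C9, C2, N1, N8. N3 is the imine nitrogen, doubly bonded to C9 as drawn, and it carries a benzene ring. That benzene ring bears an acetoxy group at the para position, joined through its ester oxygen; this group lies outside the reacting chain and is the same on both sides of the reaction. C9 carries one hydrogen and links the imine to C2. C2 carries a methyl group and is the carbon of the diazo group, doubly bonded to N1 as drawn. N1 has a formal positive charge and N8 a formal negative charge, and N8 bears no substituent. The two ends of the chain are N3 and N8, so the new bond closes a five-membered ring.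

What is new in the product, `CC(=O)Oc1ccc(-[n:3]2[cH:9][c:2](C)[n:1][n:8]2)cc1`, is this 1,2,3-triazole ring, in which N3 bears the benzene ring and is bonded to N8, and the formal charges are gone.

Geometries from B3LYP-D3(BJ)/def2-SVP; on them electronic energies in the gas phase, barriers from the minimum at the reactant end of the path. This step's barrier reads 6.7 kcal/mol at B3LYP-D3(BJ)/def2-SVP and 9.0 kcal/mol at ωB97M-V/def2-TZVP, a move by +2.3 kcal/mol. For that change the class's median is +2.3 kcal/mol over 31 steps computed alike; eight of ten lie between +2.1 kcal/mol and +2.3 kcal/mol; this step lies at the upper edge of that span. A next step of this class computed alike: its barrier at B3LYP-D3(BJ)/def2-SVP plus the class's median, give or take 0.2 kcal/mol, is what to expect at ωB97M-V/def2-TZVP: it held in eight of ten or more of these steps. On this step itself 6.7 kcal/mol with the median added gives 9.0 kcal/mol, 0.0 kcal/mol from the 9.0 kcal/mol at ωB97M-V/def2-TZVP: within that allowance; without the median added the miss is 2.3 kcal/mol; this step is itself among the 31 steps counted.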